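Student: When this diazo compound meets this thiocarbonyl compound, which atoms join, and what am I to keep in mind about the barrier of the step?

Tutor: Start with the groups on the reacting atoms, as drawn. In `[CH2:6]=[N+:3]=[N-:8]` the methylene carbon C6 carries two hydrogens and is double-bonded to the central nitrogen N3, which bears the positive formal charge. The terminal nitrogen N8 bears the negative one. In `Fc1ccc([C:5](=[S:9])c2ccccc2)cc1` the thiocarbonyl carbon C5 carries a phenyl ring, a second phenyl ring with fluorine para to C5, and a double bond to the sulfur S9, which has no other neighbour. With its atoms labelled, the whole step reads `[CH2:6]=[N+:3]=[N-:8].Fc1ccc([C:5](c2ccccc2)=[S:9])cc1>>Fc1ccc([C@:5]2(c3ccccc3)[N:8]=[N:3][CH2:6][S:9]2)cc1`. As drawn, from left to right, this step is a 1,3-dipolar cycloaddition of a diazo compound to a thiocarbonyl group. The other way round in which these two partners could join is not computed here, so this calculation says nothing on which way round is preferred.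

Two bonds form: C6-S9 joins the methylene carbon to the sulfur, and N8-C5 joins the terminal nitrogen to the thiocarbonyl carbon. C6-N3 drops to a single bond, and S9-C5 drops to a single bond. The product is a five-membered ring running from C5 through N8, N3, C6 and S9 back to C5, with a double bond between the two nitrogens and no formal charges. C6 now stands between N3 and S9. C5 now carries four different groups, S9, N8 and the two aryl rings, and the product is drawn with one configuration at this carbon.

The level is B3LYP-D3(BJ)/def2-SVP throughout, and the kind of energy is electronic; nothing was optimised in a solvent model: the gas-phase geometries are kept, and the energy in such a model is computed on them as they are; a barrier is counted from the separated molecules. This step's barrier stands at 2.9 kcal/mol in a conductor-like polarizable continuum model of acetonitrile and at 2.0 kcal/mol in the SMD (solvation model based on density) continuum model of acetonitrile, and the shift is -0.9 kcal/mol. Across the 48 steps counted in this class, the barrier shifts by a median of -0.6 kcal/mol, in eight of ten steps by -0.9 kcal/mol to -0.1 kcal/mol; this step does not belong to those counted and lies at the lower edge of that span; most steps with a note of their own were left out of such counts, and so was this one. Should a further step of the class come up, the estimate of the barrier in the SMD model of acetonitrile is the value in the conductor-like model of acetonitrile less 0.6 kcal/mol; that estimate has a margin of 0.5 kcal/mol, the farthest that the span runs from its median; that margin is on the change of model alone; the margin of this class is larger than half of its median shift (0.5 kcal/mol against 0.6 kcal/mol): in eight of ten counted steps the barrier shifts the same way, by -0.9 kcal/mol at one end and -0.1 kcal/mol at the other. For the step at hand, 2.9 kcal/mol less 0.6 kcal/mol gives 2.3 kcal/mol; the calculation in the SMD model of acetonitrile gives 2.0 kcal/mol; the gap, 0.3 kcal/mol, lies inside the margin; had nothing been taken off, 0.9 kcal/mol would lie between the two.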